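Start from the two molecules as drawn. In `C/[CH:7]=[CH:6]/[CH:2]=[CH:9]/C=O` four carbons stand in a row, C7, C6, C2 and C9, with double bonds at C7-C6 and C2-C9. C7 carries a methyl group and C9 carries an aldehyde group. The partner, `C[CH:1]=[O:3]`, is an aldehyde whose carbonyl carbon C1 bears a methyl group and is doubly bonded to O3.

Which bonds must change to reach `C[C@H:7]1[CH:6]=[CH:2][C@@H:9](C=O)[O:3][C@@H:1]1C`? C7-C1 forms and C9-O3 forms, so a ring closes that contains one oxygen. C7-C6 drops to a single bond, C2-C9 drops to a single bond, and C1-O3 drops to a single bond. C6-C2 rises to a double bond. The aldehyde group on C9 stays as it is drawn and ends up next to the ring oxygen.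

What does the saddle point look like? The reacting atoms form a ring of six atoms there, and the arrangement is exo. Its geometry, and the geometries of the minima on both sides, were optimised at B3LYP-D3(BJ)/def2-SVP in the gas phase; each other level is a single point on those geometries.

How are the energies to be read? The convention comes ahead of any value: unless something else is named, an energy here is an electronic energy at B3LYP-D3(BJ)/def2-SVP in the gas phase, and a barrier is counted from the separated molecules.

What does leaving out the dispersion term in the name of the level do to the barrier? Set against B3LYP-D3(BJ)/def2-SVP, B3LYP/def2-SVP//B3LYP-D3(BJ)/def2-SVP raises the barrier, counted from the separated molecules, by 8.2 kcal/mol, both in electronic energy in the gas phase.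

What does the next level do, the one that keeps the basis set? Set against B3LYP-D3(BJ)/def2-SVP, PBE0-D3(BJ)/def2-SVP//B3LYP-D3(BJ)/def2-SVP lowers the barrier, counted from the separated molecules, by 2.2 kcal/mol, both in electronic energy in the gas phase.

Two levels remain that have other basis sets as well. Set against B3LYP-D3(BJ)/def2-SVP, M06-2X/6-311+G(d,p)//B3LYP-D3(BJ)/def2-SVP raises the barrier, counted from the separated molecules, by 3.0 kcal/mol, both in electronic energy in the gas phase. For the last of them, set against B3LYP-D3(BJ)/def2-SVP, ωB97M-V/def2-TZVP//B3LYP-D3(BJ)/def2-SVP raises the barrier, counted from the separated molecules, by 4.4 kcal/mol, both in electronic energy in the gas phase.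

How high, then, is the barrier itself at each level? The geometry's own level yields a barrier of 28.0 kcal/mol in electronic energy above the separated molecules at B3LYP-D3(BJ)/def2-SVP in the gas phase. The single point that comes next in the order has a barrier of 36.3 kcal/mol in electronic energy above the separated molecules at B3LYP/def2-SVP//B3LYP-D3(BJ)/def2-SVP in the gas phase. Then there is a barrier of 25.8 kcal/mol in electronic energy above the separated molecules at PBE0-D3(BJ)/def2-SVP//B3LYP-D3(BJ)/def2-SVP in the gas phase. The fourth level has a barrier of 31.1 kcal/mol in electronic energy above the separated molecules at M06-2X/6-311+G(d,p)//B3LYP-D3(BJ)/def2-SVP in the gas phase. The fifth level yields a barrier of 32.4 kcal/mol in electronic energy above the separated molecules at ωB97M-V/def2-TZVP//B3LYP-D3(BJ)/def2-SVP in the gas phase.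

And what lies on the product side? For the geometry's own level the calculation finds a reaction energy in electronic energy between the separate, relaxed molecules of the two sides at B3LYP-D3(BJ)/def2-SVP in the gas phase that comes to -17.0 kcal/mol. Next in the order stands a reaction energy in electronic energy between the separate, relaxed molecules of the two sides at B3LYP/def2-SVP//B3LYP-D3(BJ)/def2-SVP in the gas phase that comes to -9.4 kcal/mol. After that comes a reaction energy in electronic energy between the separate, relaxed molecules of the two sides at PBE0-D3(BJ)/def2-SVP//B3LYP-D3(BJ)/def2-SVP in the gas phase that comes to -25.4 kcal/mol. The fourth entry is a reaction energy in electronic energy between the separate, relaxed molecules of the two sides at M06-2X/6-311+G(d,p)//B3LYP-D3(BJ)/def2-SVP in the gas phase that comes to -21.3 kcal/mol. The series closes with a reaction energy in electronic energy between the separate, relaxed molecules of the two sides at ωB97M-V/def2-TZVP//B3LYP-D3(BJ)/def2-SVP in the gas phase that comes to -20.3 kcal/mol.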